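`CC(=O)[C:6]#[N+:9][N-:2]C.C[C:7](c1cccs1)=[O:8]`

Student: When somebody quotes "the barrier" of this step, which number do they mean?

Tutor: Begin with the ring of five atoms in which the bonds change, C6, N9, N2, C7 and O8, in the step drawn as `CC(=O)[C:6]#[N+:9][N-:2]C.C[C:7](c1cccs1)=[O:8]>>CC(=O)[C:6]1=[N:9][N:2](C)[C@@:7](C)(c2cccs2)[O:8]1`. On the left, C6 bears the acetyl group and N2 bears a methyl group. N9 carries a formal positive charge and N2 a formal negative charge. In the ketone, C7 bears a methyl group and a thiophene ring, and O8 is the carbonyl oxygen. Two bonds form: C6-O8 and N2-C7. C7-O8 drops to a single bond, and C6-N9 drops from a triple to a double bond.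

The step drawn here, read from left to right, is a 1,3-dipolar cycloaddition of a nitrile imine to a carbonyl group.

Now your question can be put in two parts. How high does the saddle point stand above the separated molecules? And what becomes of that height as the kind of energy changes? Every figure from here on belongs to one and the same saddle point.

First the convention: the level is ωB97M-V/def2-TZVP//B3LYP-D3(BJ)/def2-SVP in the gas phase, the energies are given in electronic energy and a barrier is counted from the separated molecules, unless something else is named. On that footing, the step has a barrier that comes to 6.5 kcal/mol above the separated molecules, in electronic energy at ωB97M-V/def2-TZVP//B3LYP-D3(BJ)/def2-SVP in the gas phase.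

Now go through the kinds of energy one at a time. With zero-point energy included, the step shows a barrier that comes to 7.3 kcal/mol above the separated molecules, in electronic energy with zero-point energy at ωB97M-V/def2-TZVP//B3LYP-D3(BJ)/def2-SVP in the gas phase. Enthalpy is the next kind, and for it the calculation arrives at a barrier that comes to 6.8 kcal/mol above the separated molecules, in enthalpy at ωB97M-V/def2-TZVP//B3LYP-D3(BJ)/def2-SVP in the gas phase.

The activation quantity that enters the rate constant of a step is the gap between the transition state and its starting point at a given temperature, thermal motion included.

For this step, that quantity, the free energy of activation, appears as a barrier that comes to 20.8 kcal/mol above the separated molecules, in free energy (harmonic, 1 atm) at ωB97M-V/def2-TZVP//B3LYP-D3(BJ)/def2-SVP in the gas phase. Seen as a shift, the barrier, counted from the separated molecules, rises by 14.3 kcal/mol when free energy (harmonic, 1 atm) takes the place of electronic energy at B3LYP-D3(BJ)/def2-SVP in the gas phase. Next comes the treatment of the low modes, with a barrier that comes to 21.6 kcal/mol above the separated molecules, in free energy (low modes after Grimme, 1 atm) at ωB97M-V/def2-TZVP//B3LYP-D3(BJ)/def2-SVP in the gas phase.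

The standard state is the remaining choice. With the harmonic treatment, the step has a barrier that comes to 18.9 kcal/mol above the separated molecules, in free energy (harmonic, 1 M) at ωB97M-V/def2-TZVP//B3LYP-D3(BJ)/def2-SVP in the gas phase. Beside it stands a barrier that comes to 19.7 kcal/mol above the separated molecules, in free energy (low modes after Grimme, 1 M) at ωB97M-V/def2-TZVP//B3LYP-D3(BJ)/def2-SVP in the gas phase.

Where does the step lead? The product is the five-membered ring `CC(=O)C1=NN(C)[C@@](C)(c2cccs2)O1`. The step has a reaction energy that comes to -38.9 kcal/mol between the minima at the two ends of the path, in electronic energy at ωB97M-V/def2-TZVP//B3LYP-D3(BJ)/def2-SVP in the gas phase. It also has a reaction energy that comes to -29.7 kcal/mol between the minima at the two ends of the path, in electronic energy at B3LYP-D3(BJ)/def2-SVP in the gas phase.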